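The forecaster could see the two drawn structures, the list of bonds that change, and the method to be used. It could see no energy, no distance and no bond order from the calculation.

The drawn structures are these. The reactant `C[C@H]1C[C@@H:2]([OH:5])[CH:4]=[CH:1]1` is a cyclopentene ring that carries a methyl group and a hydroxyl group. The hydroxyl oxygen O5 is bonded to C2, and C2 is bonded to C4, which is doubly bonded to C1. In the product `C[C@H]1C[CH:2]=[CH:4][C@H:1]1[OH:5]` the oxygen is bonded to C1. Between the two pictures C2-O5 breaks and C1-O5 forms. C2-C4 rises to a double bond, and C4-C1 drops to a single bond. The reacting atoms C2, C4, C1 and O5 make up a ring of four atoms at the saddle point. The methyl group and the ring methylene are the same on both sides.

The forecaster reasoned that one oxygen atom bridging the two ends of an allyl unit should find no helpful orbital pairing. It thought that both carbon-oxygen contacts would be long and weak at the saddle point. The forecaster argued that the five-membered ring would help the oxygen reach both ends, but it expected the four-atom arrangement to remain costly. The forecaster concluded that the barrier would be very high. The forecaster judged that the two sides should have almost equal energy, since it thought of them as two versions of one secondary allylic alcohol. It inferred that the transition state should be central, and that the two carbon-oxygen distances should be almost equal. The forecaster guessed that the breaking bond would be marginally the longer of the two.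

Now the geometry. In the reactant the calculation gives C2-O5 at 1.43 Å in the reactant as the data set optimised it. In the product it gives C1-O5 at 1.42 Å in the product as the data set optimised it. The saddle point shows 2.26 Å for C2-O5 and 2.27 Å for C1-O5 at the transition state, and it has a single imaginary frequency of 476i cm-1.

The bond orders need a word on their meaning: by bond order is meant the Wiberg bond order in the IAO basis, by charge the IAO charge, at B3LYP-D3(BJ)/def2-SVP on the data set's geometries. The two oxygen contacts come out as C2-O5 with a bond order of 0.35 at the transition state and C1-O5 with a bond order of 0.35. The carbon frame shows C2-C4 with a bond order of 1.46 and C4-C1 with a bond order of 1.45. On how far each oxygen bond has come: C2-O5 has made 66% of its change in bond order, and C1-O5 has made 36% of its change in bond order. On the pair as a whole: the two forming and breaking bonds have made 51% of their change in bond order on average.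

The charges say where the electrons are. On the oxygen the calculation gives a charge of -0.54 e on O5 in the reactant as the data set optimised it and a charge of -0.77 e on O5 at the transition state.

How high is the barrier? A note on the energies comes before the answer: what follows is electronic energy at ωB97X-D3/def2-TZVP in the gas phase wherever nothing else is named, with each barrier counted from the reactant as the data set optimised it. Bond orders, charges and any energy named at B3LYP-D3(BJ)/def2-SVP are ours, on the geometries of the data set of Grambow, Pattanaik and Green; the energies at ωB97X-D3/def2-TZVP are that set's own; it checked that the motion of the imaginary mode fits the bonds that change, and it reports no path followed down from the saddle point. The data set lists this step in the opposite direction: the side told here as the reactant is the one that it lists as the product, and the barrier told here is counted from the data set's own energies of the saddle point and of that side. The calculation gives a barrier of 69.9 kcal/mol in electronic energy at ωB97X-D3/def2-TZVP in the gas phase (above the reactant as the data set optimised it). For the balance of the two sides it gives a reaction energy of -1.1 kcal/mol in electronic energy at ωB97X-D3/def2-TZVP in the gas phase (between the two sides as the data set optimised them). For the way back it gives a reverse barrier in electronic energy at ωB97X-D3/def2-TZVP in the gas phase (above the product as the data set optimised it) that comes to 71.0 kcal/mol.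

What remains is the comparison, item by item. On the barrier: the blind forecast of 47.0 kcal/mol for the barrier in electronic energy at ωB97X-D3/def2-TZVP in the gas phase (above the reactant as the data set optimised it) lies 22.9 kcal/mol under the calculated value. On the position of the saddle point: the blind forecast that the transition state would be central holds: the transition state is central. On the breaking bond: the blind forecast of 2.12 Å for C2-O5 at the transition state is 0.14 Å shorter than the calculated value and counts as a hit. On the forming bond: the forecast of 2.08 Å for C1-O5 is 0.19 Å shorter than the calculated value.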